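The forecaster saw two drawn structures, the list of bonds that change, and the level and medium of the calculation; it saw no energy, no length and no bond order. The reactant is `C[CH:6](C(N)[CH:7]=[O:8])[OH:1]` and the product is `C[C:6](C(N)[CH2:7][OH:8])=[O:1]`. In the reactant C6 carries a methyl group, the hydrogen H6 and the hydroxyl oxygen O1, which bears H1. C7 is the aldehyde carbon, doubly bonded to O8. One carbon, bearing the amino group, stands between C6 and C7. Between reactant and product C6-H6 breaks and C7-H6 forms. Likewise O1-H1 breaks and O8-H1 forms. As drawn, C6-O1 rises to a double bond and C7-O8 drops to a single bond. The reacting atoms O1, C6, H6, C7, O8 and H1 make up a ring of six atoms at the transition state.

The forecaster pictured H6 going as a hydride from carbon to carbon while H1 goes as a proton from oxygen to oxygen. The forecaster reasoned that the single carbon between C6 and C7 would force the two centres close and would bend the hydride transfer away from a straight line. It thought that this bending would be the main cost, and it expected a high barrier for a hydride shift with no outside acid or base to help. The hydride was expected to stand about equally distant from both carbons, with both carbon-hydrogen distances stretched beyond a normal bond. The forecaster judged the proton transfer between the oxygens to be the easier of the two, so O1-H1 should be lengthened but not broken at the transition state. The forecaster concluded that a hydride at the middle and a reaction with almost no energy change would make the transition state central.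

The geometry of the saddle point comes next. The calculation gives C6-H6 at 1.57 Å and O1-H1 at 1.06 Å and C7-H6 at 1.34 Å and O8-H1 at 1.49 Å at the transition state. How much bonding these distances carry needs a definition: charges are IAO charges and bond orders are Wiberg bond orders in the IAO basis, at B3LYP-D3(BJ)/def2-SVP on the data set's geometries. For the hydrogen between the carbons the calculation gives C6-H6 with a bond order of 0.33 at the transition state and C7-H6 with a bond order of 0.52. For the hydrogen between the oxygens it gives O1-H1 with a bond order of 0.62 and O8-H1 with a bond order of 0.24. The two carbon-oxygen bonds appear as C6-O1 with a bond order of 1.27 and C7-O8 with a bond order of 1.38. On how far the bonds to H6 have come: C6-H6 has made 65% of its change in bond order, and C7-H6 has made 56% of its change in bond order. On the bonds to H1: O1-H1 has made 26% of its change in bond order, and O8-H1 has made 25% of its change in bond order. Comparing across the two transfers, at the transition state, O1-H1 is less advanced than C6-H6, and C7-H6 is further along than O8-H1 at the transition state. Over the whole ring, on average the four forming and breaking bonds stand at 43% of their change in bond order at the transition state. The charges show what kind of hydrogen each is: the calculation gives H6 with a charge of 0.05 e and H1 with a charge of 0.33 e.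

The remaining question is the height of the saddle point. For the energies, the level is B3LYP-D3/TZVP in the gas phase and the energies are given in electronic energy, unless something else is named; a barrier is counted from the reactant as the data set optimised it on its own. The energies are the RGD1 data set's own, at B3LYP-D3/TZVP; the set assigned the saddle point to this reaction with a trained classifier and reports no path followed from it at a DFT level; bond orders and charges are ours, at B3LYP-D3(BJ)/def2-SVP on the data set's geometries. The data set lists this step in the opposite direction: the side told here as the reactant is the one that it lists as the product, and the barrier told here is counted from the data set's own energies of the saddle point and of that side. The calculation gives a barrier in electronic energy at B3LYP-D3/TZVP in the gas phase (above the reactant as the data set optimised it on its own) that comes to 52.2 kcal/mol. Between the two sides it gives a reaction energy in electronic energy at B3LYP-D3/TZVP in the gas phase (between the molecules of the two sides, each as the data set optimised it on its own) that comes to -6.2 kcal/mol. At this level the calculation puts the reaction further downhill than the forecaster's guess of almost no energy change. For the back reaction it gives a 58.4 kcal/mol reverse barrier in electronic energy at B3LYP-D3/TZVP in the gas phase (above the product as the data set optimised it on its own).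

The verdicts go item by item. On the forming carbon-hydrogen bond: the blind forecast of 1.35 Å for C7-H6 at the transition state came out 0.01 Å too long, which counts as a hit. On the breaking oxygen-hydrogen bond: the forecast of 1.15 Å for O1-H1 came out 0.09 Å too long, which counts as a hit. On the position of the saddle point: the blind forecast that the transition state would be central holds: the saddle point is central. On the barrier: the blind forecast of 39.0 kcal/mol for the barrier in electronic energy at B3LYP-D3/TZVP in the gas phase (above the reactant as the data set optimised it on its own) came out 13.2 kcal/mol too low.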